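Start with what sits on the reacting atoms in `C=[CH:1]/[C:7](=[C:2](/N)C(N)=O)[NH2:6]>>C=[CH:1][C:2](N)(C(N)=O)[C-:7]=[NH2+:6]`: C7 carries the amino group of N6 and, through C1, a vinyl group, while C2 carries a second amino group and a carboxamide group. What changes in this step is this: a carbon-carbon bond forms, a carbon-carbon bond breaks, a carbon-nitrogen single bond becomes a double bond and a carbon-carbon double bond becomes a single bond; the class of this step holds steps that start from one molecule, taken from a public data set and computed anew, that share one pattern of such changes with it. The sorting looks at the changing bonds and at which of them share an atom, at nothing beyond in the molecule; the members hold up to 10 non-hydrogen atoms.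

The reactant is one open chain of five carbons with no ring and no formal charge, a diene whose two double bonds are the one from C1 to the methylene end and the one between C2 and C7. The chain ends in the carbonyl carbon of the amide, and the molecule holds three nitrogens in all. The atom that changes partners is C1, the inner carbon of the vinyl group, which bears one hydrogen. C7 and C2 are directly bonded, so the old and the new bond to C1 start from adjacent atoms. C7-C1 breaks and C2-C1 forms in the same step. C2-C7 drops to a single bond and C7-N6 rises to a double bond. At the saddle point C1, C2 and C7 form a ring of three atoms, and N6 lies outside it. In the product C2 has four single bonds, to C1, C7, its amino nitrogen and the amide carbon. C7 has two neighbours, C2 and N6, and is drawn with a formal negative charge, and N6 is drawn with a formal positive charge.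

The two barriers told here count from the minimum at the reactant end of the path; in this class one molecule passes through the saddle point; all at B3LYP-D3(BJ)/def2-SVP, geometries and harmonic frequencies too, as an ideal gas at 298.15 K and 1 atm. To reach a free energy of activation the electronic barrier is corrected for zero-point energy, for thermal enthalpy and, through minus the temperature times its change, for entropy. In free energy the barrier of this step reads 60.9 kcal/mol, in electronic energy 62.7 kcal/mol: they differ by the correction, -1.8 kcal/mol. The class is counted over 110 steps: their median correction is -1.6 kcal/mol, and four in five of them fall between -2.5 kcal/mol and -0.8 kcal/mol; the step told here lies inside that range. With only the electronic barrier of a further step in hand: take off 1.6 kcal/mol, keep 0.9 kcal/mol as margin; at least four of five counted steps lay inside. What the median correction gives here, 61.1 kcal/mol, misses the computed 60.9 kcal/mol by 0.2 kcal/mol: inside the margin.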